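Here is what the forecaster saw, and what we have on the board: `[CH:5](=[CH2:2])[CH2:3][O:7][c:8]1[cH:9][c:4](-c2nc3c(nc2)cc(c(C)c3)C)ccc1OC(=O)C>>[O:7]=[C:8]1[C@@H:9]([C:4](=CC=C1OC(=O)C)c1cnc2cc(c(C)cc2n1)C)[CH2:2][CH:5]=[CH2:3]`. Faced with these structures, the forecaster thought of the price: the step should pay for the loss of the ring's aromatic character. The step is a Claisen rearrangement of an allyl aryl ether.

Let us read the board slowly before we go on with that thought. The allyl chain hangs from O7 through C3, and C5 and C2 are its alkene carbons. O7 stands on the ring carbon C8. C9 is the ring carbon between C8 and C4, and C4 bears the heteroaryl group. The acetoxy group stands on the other ring neighbour of C8. Between the two sides of the arrow, C2-C9 forms and C3-O7 breaks. In the product O7-C8 rises to a double bond and C5-C3 becomes double, while C2-C5, C8-C9 and C9-C4 each drop to a single bond.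

Now back to the forecaster. With that price in mind, the forecaster expected a barrier close to that of the parent allyl aryl ether. The forecaster judged the acetoxy group a weak perturbation. It reasoned that the heteroaryl group on C4 should stabilise the developing dienone a little, and it thought that the pyramidalising of C9 should cancel part of that benefit. So the substituents should shift the barrier only a little.

Then the transition state. The forecaster pictured a ring that resists giving up its aromatic character. From this it concluded that cleavage of C3-O7 should go further than formation of C2-C9. It expected C3-O7 to be clearly stretched from its length in the reactant. It expected C2-C9 to be long because bond formation to an aromatic carbon should stay behind cleavage. It thought that the neighbouring heteroaryl group should also keep this distance long.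

What does the calculation say about the energy? A neural network potential named OrbMol v2 gave the energies and coordinates. Barriers count from the path's first minimum, in gas-phase electronic energy. The balance of the step comes as a 6.4 kcal/mol reaction energy, between the path's two minima. The climb comes out as a barrier of 34.3 kcal/mol. The blind guess of 36.5 kcal/mol for the barrier ended up 2.2 kcal/mol too high. One starting conformer lies behind the barrier.

Now the saddle point itself, bond by bond. The bond orders are Wiberg values, computed with GFN2-xTB. The ring carries C8-C9 with a bond order of 1.20 at the saddle point and C9-C4 with a bond order of 1.23. Around the oxygen and the allyl carbons we find O7-C8 with a bond order of 1.43, C5-C3 with a bond order of 1.48 and C2-C5 with a bond order of 1.46. For the two bonds that form and break we find C2-C9 with a bond order of 0.34 and C3-O7 with a bond order of 0.32.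

The distances come next. For the carbon-oxygen bond the reactant has C3-O7 measuring 1.43 Å at the reactant end, and the saddle point has a C3-O7 separation of 2.07 Å in the transition state. The forecast of 2.14 Å for C3-O7 turned out 0.07 Å too long. For the carbon-carbon bond the product has C2-C9 measuring 1.57 Å at the path's product end, and the saddle point has C2-C9 at 2.16 Å at the saddle. The guess of 2.35 Å for C2-C9 was 0.19 Å too long. The potential approximates ωB97M-V/def2-TZVPD. A shift fitted to DFT on related steps lowered the energy of the saddle point by three tenths of a kcal/mol.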